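Which bonds have to be made and broken in `C/[N+:9]([CH2-:2])=[CH:4]\c1ccccc1.Cl[C:6]#[CH:1]>>C[N:9]1[CH2:2][C:6](Cl)=[CH:1][C@@H:4]1c1ccccc1`? The step drawn here, read from left to right, is a 1,3-dipolar cycloaddition of an azomethine ylide to an alkyne. You make two bonds, C4-C1 and C2-C6, and the drawing has none that breaks outright. What happens to the multiple bonds of the two reactants? C4-N9 drops to a single bond, and C1-C6, the triple bond of the alkyne, drops to a double bond. Now take the molecules one at a time. On the left you have the ylide `[CH2-:2]/[N+:9](C)=[CH:4]/c1ccccc1`: N9 carries a methyl group and the formal positive charge, C2 is a methylene end with the formal negative charge, and C4 bears one hydrogen and a phenyl group. Its partner is `[CH:1]#[C:6]Cl`, an alkyne of two carbons: C6 bears the chlorine and C1 bears a hydrogen. What do you find on the right? There stands `C[N:9]1[CH2:2][C:6](Cl)=[CH:1][C@@H:4]1c1ccccc1`, a neutral molecule whose five-membered ring runs through N9, C2, C6, C1 and C4. And what is new at C4? It is a stereocentre, drawn with one definite configuration. Reaction energies are differences between the separate, relaxed molecules of the two sides; the geometries come from B3LYP-D3(BJ)/def2-SVP and stay the same at both levels; all energies are electronic energies in the gas phase. The reaction energy of this step is -89.5 kcal/mol at M06-2X/def2-TZVP, -96.7 kcal/mol at ωB97M-V/def2-TZVP: a shift of -7.2 kcal/mol. Among the 482 steps counted for this class, the shift has its median at -5.5 kcal/mol; -6.7 kcal/mol to -4.3 kcal/mol holds eight of ten; among those counted, this step lies under that span. On a further step of the class, the estimate of the reaction energy at ωB97M-V/def2-TZVP is the value at M06-2X/def2-TZVP less 5.5 kcal/mol, with a margin of 1.2 kcal/mol (how far the span above reaches from its median); that margin is on the change of level alone. Applied to this step, the rule turns -89.5 kcal/mol into -95.0 kcal/mol (less 5.5 kcal/mol), where ωB97M-V/def2-TZVP gives -96.7 kcal/mol, a gap of 1.7 kcal/mol, outside the margin.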